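`COC[C:4]#[N+:9][N-:7]C.C/[CH:5]=[N:8]/C`

Two bonds have to be made in this reaction, C4-N8 and N7-C5: `COC[C:4]#[N+:9][N-:7]C.C/[CH:5]=[N:8]/C>>COC[C:4]1=[N:9][N:7](C)[C@@H:5](C)[N:8]1C`. No bond is drawn as breaking outright. N8-C5 drops to a single bond, and C4-N9 is drawn triple on the left and double on the right.

Two molecules stand on the left. In `C[N-:7][N+:9]#[C:4]COC`, C4 carries the methoxymethyl group and is triply bonded to N9, which bears the formal positive charge. N9 is joined to N7, which bears the formal negative charge and a methyl group. In `C/[CH:5]=[N:8]/C`, C5 carries a methyl group and a hydrogen and is doubly bonded to N8, which carries a methyl group of its own. The chain C4, N9, N7 has two ends: C4 takes N8 and N7 takes C5, so a ring closes. The product `COC[C:4]1=[N:9][N:7](C)[C@@H:5](C)[N:8]1C` holds a ring of five atoms, C4, N9, N7, C5 and N8, and its formal charges are gone.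

As drawn, from left to right, this step is a 1,3-dipolar cycloaddition of a nitrile imine to an imine.

Two distances are the ones to follow along the path, those of the two new bonds. Here the level is B3LYP-D3(BJ)/def2-SVP in the gas phase, energies are told in electronic energy and a barrier is measured from the complex of the two partners, save where something else is named. By bond order is meant the Wiberg bond order in the IAO basis. Watching C4 with N8 and N7 with C5, the calculation finds that the point at 1% of the stretch of the path in which the bonds change has an electronic energy at B3LYP-D3(BJ)/def2-SVP in the gas phase of 5.8 kcal/mol above the complex of the two partners, with 2.47 Å for C4-N8 (bond order 0.07), 2.73 Å for N7-C5 (0.04).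

How high is the barrier of this step? The climb comes out as a barrier of 9.0 kcal/mol above the complex of the two partners, in electronic energy at B3LYP-D3(BJ)/def2-SVP in the gas phase. Beside it stands a barrier of 10.3 kcal/mol above the complex of the two partners, in electronic energy at ωB97M-V/def2-TZVP//B3LYP-D3(BJ)/def2-SVP in the gas phase.

Where on the path does the transition state lie? The transition state comes at 17% of the stretch of the path in which the bonds change.

How far have the bond changes come at that saddle point? Judged by how far the bond changes have come at the transition state, 19% on average (under 40% early, over 60% late), the transition state is early; the per cent of the stretch says where it lies on the way, which is another measure.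

Which of the two new bonds has come further there? C4-N8 is further along than N7-C5 at the transition state.

Do C4-N8 and N7-C5 change together, or one after the other? Along the path N7-C5 lags behind C4-N8. C4-N8 is half changed at 26% of the stretch of the path in which the bonds change, and N7-C5 is half changed at 73% of that stretch. The path runs in two stages through a single transition state, with no minimum between them.

The pair to look at next is N7 and C5, with C4 and N8 beside them. In the calculation, the point at 75% of the stretch of the path in which the bonds change has an electronic energy at B3LYP-D3(BJ)/def2-SVP in the gas phase of 17.9 kcal/mol below the complex of the two partners, with 1.43 Å for C4-N8 (bond order 1.01), 2.06 Å for N7-C5 (0.52). From the point at 75% of that stretch the energy has 36.7 kcal/mol yet to fall to the minimum at the product end of the path. The step as a whole carries a -54.6 kcal/mol reaction energy between the minima at the two ends of the path, in electronic energy at B3LYP-D3(BJ)/def2-SVP in the gas phase.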